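`F/[CH:1]=[CH:3]/[CH:4]=[CH2:8].O=C1C=CC(=O)[CH:7]=[C:2]1Br>>O=C1C=CC(=O)[C@@H:7]2[CH2:8][CH:4]=[CH:3][C@@H:1](F)[C@:2]12Br`

`FC(F)(F)/[CH:1]=[CH:3]/[CH:4]=[CH2:8].O=C1C=CC(=O)[CH:7]=[C:2]1Br>>O=C1C=CC(=O)[C@H:7]2[CH2:8][CH:4]=[CH:3][C@H:1](C(F)(F)F)[C@@:2]12Br`

The two reactions drawn here belong to one class: read from left to right, each is a Diels-Alder reaction.

The fluoro member and the trifluoromethyl member share one dienophile, a quinone: a six-membered carbon ring with two carbonyl groups, in which C2 bears the bromine, C7 bears a hydrogen, and a double bond joins these two atoms. The diene in each member is a chain of four carbons, with double bonds at C1-C3 and C4-C8 and a single bond at C4-C3; C8 is a methylene end. The bond changes as drawn are common to both members. C8-C7 forms and C1-C2 forms, and no bond breaks. C7-C2 drops to a single bond, as do C3-C1 and C8-C4, while C4-C3 rises to a double bond.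

One group differs, the substituent on C1. The fluoro member has a fluorine atom there; the trifluoromethyl member has a trifluoromethyl group, attached through its carbon. C1 is the diene's other end from C8 and gains a bond, to C2, so the changed group stands directly on a reacting atom.

Each product has two fused six-membered rings. The new ring runs through C7, C8, C4, C3, C1 and C2, and it shares C7-C2 with the former quinone ring, which keeps both carbonyl groups and its other double bond. C2 carries the bromine, and its neighbour C1 carries the fluorine in one product and the trifluoromethyl group in the other.

The barriers are told in electronic energy, all of them at B3LYP-D3(BJ)/def2-SVP; a gap is called only where it is larger than 1.0 kcal/mol; the energies in both media rest on the geometries optimised in the gas phase; the two barriers have one kind of zero: the separated molecules.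

The fluoro member's barrier stands at 10.8 kcal/mol and the trifluoromethyl member's at 13.0 kcal/mol in the gas phase; the fluoro member's is the lower by 2.2 kcal/mol.

In a conductor-like polarizable continuum model of acetonitrile one finds a barrier of 8.8 kcal/mol for the fluoro member and of 11.5 kcal/mol for the trifluoromethyl member; the fluoro member's is the lower by 2.7 kcal/mol.

Going from the gas phase to the conductor-like model of acetonitrile, the barrier of the fluoro member moves by -2.0 kcal/mol, that of the trifluoromethyl member by -1.5 kcal/mol; with its sign, as the trifluoromethyl member's barrier less the fluoro member's, the gap reads +2.2 kcal/mol and then +2.7 kcal/mol: a move of 0.5 kcal/mol.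

Over 3,459 counted pairs, made of 3,704 reactions of this class, 0.8 kcal/mol is the median size of a barrier's move and 0.4 kcal/mol that of a gap's; eight of ten gaps move by 1.0 kcal/mol or less; of the 2,014 pairs whose gap is called in the gas phase, the order is kept in the conductor-like model of acetonitrile by 1,714, turned round by 3 and too close to call for 297; the count holds this pair too.

Turning to a further pair of the class, the gap in the gas phase carries over to the conductor-like model of acetonitrile as it is, within 1.0 kcal/mol in eight cases of ten; a barrier by itself moves by 0.8 kcal/mol in the median, at least twice as far as a gap (0.4 kcal/mol); these numbers leave aside how near the continuum model comes to the truth.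

For this pair the gap's move is 0.5 kcal/mol: within the 1.0 kcal/mol of eight in ten; the fluoro member has the lower barrier in the gas phase and in the conductor-like model of acetonitrile alike: the order holds.

How often such an estimate holds was counted on some computed cases of the class; for further cases it may hold less often.

The members are compared by their exo transition states, and the endo ones are left out. With the geometries unchanged, a better level, ωB97M-V/def2-TZVP, gives gas-phase barriers of 17.0 kcal/mol for the fluoro member and 20.0 kcal/mol for the trifluoromethyl member.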